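`[F:2][C:1][F:4].N#CC[C:8]#[C:9]C(F)(F)F`

As drawn, two fluorine atoms, F2 and F4, sit on C1, while C8 carries a methylene group bearing a cyano group and C9 carries a trifluoromethyl group, in the reaction `[F:2][C:1][F:4].N#CC[C:8]#[C:9]C(F)(F)F>>N#CC[C:8]1=[C:9](C(F)(F)F)[C@@:1]1([F:2])[F:4]`. The step drawn here, read from left to right, is an addition of a singlet carbene to an alkyne (a cyclopropene forms). One reactant, `[F:2][C:1][F:4]`, is difluorocarbene, whose carbon has two bonds and carries no formal charge. The other, `N#CC[C:8]#[C:9]C(F)(F)F`, is an open chain that runs from the cyano group through the methylene carbon and the alkyne C8-C9 to the trifluoromethyl carbon, and neither alkyne carbon bears a hydrogen atom. The product, `N#CC[C:8]1=[C:9](C(F)(F)F)[C:1]1([F:2])[F:4]`, is one molecule containing a three-membered ring. On the product side two bonds are new, C1-C8 and C1-C9, so C1 is bonded to both former alkyne carbons. C8-C9, drawn as a triple bond in the reactant, is drawn as a double bond on the product side, inside the ring. The drawing shows no bond between two atoms lost outright. C1, with two bonds in the carbene, has four single bonds in the product. Every atom of the two reactants appears in this one product. One set of geometries, optimised at B3LYP-D3(BJ)/def2-SVP, serves both levels; reaction energies are differences between the separate, relaxed molecules of the two sides; electronic energies in the gas phase are used throughout. This step's reaction energy is -57.5 kcal/mol at B3LYP-D3(BJ)/def2-SVP and -49.9 kcal/mol at B3LYP-D3(BJ)/def2-TZVP: a shift of +7.6 kcal/mol. For this class (239 counted steps), shifts run from +6.8 kcal/mol to +9.2 kcal/mol in eight cases of ten, with a median of +8.1 kcal/mol; among those counted, this step lies inside that span. On a further step of the class, its reaction energy at B3LYP-D3(BJ)/def2-SVP plus 8.1 kcal/mol stands for the one at B3LYP-D3(BJ)/def2-TZVP, give or take 1.3 kcal/mol, as far as that span reaches from the median; the margin is on the shift between the two levels alone, not on how accurate either level is. Applied to this step, the rule turns -57.5 kcal/mol into -49.4 kcal/mol (plus 8.1 kcal/mol); the value computed at B3LYP-D3(BJ)/def2-TZVP is -49.9 kcal/mol; the difference, 0.5 kcal/mol, is inside the margin.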